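The drawing comes first: `C1C[C@](C[CH:9]N)(C)Oc2c1cc(c(OC)c2)O.N#C[CH:8]=[CH2:7]>>C1[C@@](Oc2c(C1)cc(c(c2)OC)O)(C)C[C@H:9](N)[CH2:7][CH:8]C#N`. In the substrate, C9 is a carbon radical that carries an amino group, one hydrogen and a methylene group linking it to the ring. In the acrylonitrile, C7 is a methylene end, doubly bonded to C8, and C8 bears the cyano group. In kind, the step is an addition of a carbon radical to an alkene bearing an acceptor group. What must change? One bond forms, C9-C7, and C7-C8 drops to a single bond. In the product, the radical centre sits on C8, next to the cyano group. That much is connectivity; the drawing gives no distance and no energy, and neither can be taken on trust.

What, then, does the transition state look like? How far apart are C9 and C7 there, and how long is that bond in the product? The calculation returns C9-C7 at 2.32 Å at the saddle point, with C9-C7 measuring 1.55 Å at the path's end. A second question concerns the alkene bond: how much of its change in length is present at the saddle point? Three lengths are needed to answer that, and the optimised structures have a C7-C8 length of 1.33 Å at the reactant end, C7-C8 measuring 1.36 Å in the transition state and C7-C8 measuring 1.49 Å at the end of the path.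

Only now can the energies be asked for: how high is the barrier, and where does the step finish? Here the scale is gas-phase free energy (298 K, 1 atm, low modes treated after Grimme), from the partners' complex. Coordinates and energies are those of a neural network potential named OrbMol v2. The climb comes out as a 7.8 kcal/mol barrier. For the step as a whole, the calculation yields a -11.0 kcal/mol reaction energy, between the minima at either end. The barrier is counted from one conformer and arrangement of the partners, and a lower one is not ruled out. The potential approximates ωB97M-V in def2-TZVPD.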